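Start with the structures as drawn, and read the groups off them: `C[N:6]1[C:9](=[O:5])[C:1](=O)[CH:4]=[C:7]1c1ccc(C(=O)C(F)(F)F)cc1>>C/[N:6]=[C:7](\c1ccc(C(=O)C(F)(F)F)cc1)[CH:4]=[C:1]=O.[C-:9]#[O+:5]`. The step drawn here, read from left to right, is a loss of carbon monoxide from a pyrrole-2,3-dione to an imidoylketene.

What sits on the reacting atoms? Take the ring of the reactant and count it: N6, C9, C1, C4 and C7, five atoms. N6 carries a methyl group and is bonded to C9 and to C7. C9 is a carbonyl carbon, and it bears O5 by a double bond. Its other neighbour is C1, a second carbonyl carbon, so you have two carbonyl groups side by side in the ring. C4 bears the one hydrogen on the ring and is joined to C7 by a double bond. C7 bears a benzene ring, and in the para position of that benzene ring stands a trifluoromethyl ketone group. No bond of the methyl group, the benzene ring or the ketone group changes in this step.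

Which atoms leave? C9 and O5. Which bonds have to go for that? Two bonds break: N6-C9 and C9-C1. The ring is open now, and what is new in the chain? N6-C7 rises to a double bond, so N6 now bears its methyl group and a double bond to C7. C4-C7 drops to a single bond, and C1-C4 rises to a double bond. C1 now bears two double bonds, one to C4 and one to its oxygen: that is the ketene end. And the lost pair? C9 and O5 stand as carbon monoxide, drawn with a triple bond, a formal minus charge on C9 and a formal plus charge on O5.

Geometries from B3LYP-D3(BJ)/def2-SVP; on them electronic energies in the gas phase, barriers from the reactant at its lowest located minimum. From B3LYP/def2-SVP to B3LYP-D3(BJ)/def2-SVP this step's barrier goes from 45.0 kcal/mol to 44.8 kcal/mol: by -0.2 kcal/mol. The class's own record, 84 steps computed alike: a median move of -0.5 kcal/mol, eight of ten from -1.0 kcal/mol to -0.1 kcal/mol: this step lies inside that span. The class's median move, -0.5 kcal/mol, is small: what counts on a next step of this class computed alike is the allowance: the barrier at B3LYP/def2-SVP with the median added came within 0.5 kcal/mol of the barrier at B3LYP-D3(BJ)/def2-SVP in eight of ten or more of these steps. For this step the sum is 44.5 kcal/mol and the barrier at B3LYP-D3(BJ)/def2-SVP 44.8 kcal/mol: 0.3 kcal/mol apart, within the allowance.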